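How high is the barrier, how long are the changing bonds, and how does the saddle point look in the step `C[CH:1]([NH:2][N:9]=O)[NH:3]N>>[H]/[N:2]=[CH:1]/C.N[NH:3][N:9]=O`?

The forecaster reasoned that this would be a concerted four-centre rearrangement. It reasoned that the shared carbon C1 would hold N9 close to N3. The lone pair on N3 should attack the electrophilic nitroso nitrogen N9 while N2-N9 and C1-N3 let go. The electrons left on N2 should then fold into a new double bond with C1. The forecaster pictured a migration of the nitroso group from one nitrogen to the other across the carbon.

The forecaster argued that a ring of four reacting atoms should cost energy. It argued that breaking two single bonds while only one formed would leave the electron reorganisation poorly aligned. The barrier should therefore be high. The forecaster thought that a purely hydrocarbon shift would cost more. It reasoned that a good electrophile at N9 and a decent nucleophile at N3 would ease the step. The break-up of the geminal diamine should help as well.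

The forecaster assumed that the step would be clearly exothermic. It concluded that the transition state should therefore not be very late. It argued that N3-N9 would have to build substantially before C1-N3 could break, and that this need would keep the transition state from being early. The forecaster concluded that the transition state would be central, with C1-N3 stretched well beyond a normal single bond and N3-N9 still rather long.

The drawn structures fix what has to be followed. C1 carries a methyl group, N2 and N3; N2 carries N9, which bears the oxygen; N3 carries a terminal amino group. N3-N9 forms, C1-N3 and N2-N9 break, and C1-N2 gains double-bond character.

Now the optimised geometry. The saddle point has a single imaginary frequency of 477i cm-1. Of the stretching of the three forming and breaking bonds in the imaginary mode, C1-N3 makes up 86%. The bond to N3 on the carbon starts from a C1-N3 distance of 1.46 Å at the reactant end of the path. The optimised structure then has a C1-N3 distance of 1.90 Å at the transition state. The forecast of 2.00 Å for C1-N3 was 0.10 Å too long, which counts as a hit. The new bond comes in with an N3-N9 distance of 1.89 Å. The forecast of 1.85 Å for N3-N9 was 0.04 Å too short, which counts as a hit. Its final value is an N3-N9 distance of 1.32 Å at the product end of the path. For N2-N9 the calculation has an N2-N9 distance of 1.33 Å at the reactant end of the path and an N2-N9 distance of 2.08 Å at the transition state.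

The energies come next. Barriers are counted from the minimum at the reactant end of the path; unless something else is named they are given in electronic energy, in the gas phase, at ωB97M-V/def2-TZVP//B3LYP-D3(BJ)/def2-SVP. The balance of the step stands at a reaction energy in electronic energy between the minima at the two ends of the path at ωB97M-V/def2-TZVP//B3LYP-D3(BJ)/def2-SVP in the gas phase that comes to 0.4 kcal/mol. At this level and between these minima, the step is about thermoneutral, not clearly exothermic as the forecaster assumed. Keeping the structures of the saddle point and of the minima on both sides as B3LYP-D3(BJ)/def2-SVP gave them, the barrier in electronic energy above the minimum at the reactant end of the path in the gas phase is 51.8 kcal/mol at B3LYP-D3(BJ)/def2-SVP, 61.2 kcal/mol at M06-2X/def2-TZVP and 59.0 kcal/mol at ωB97M-V/def2-TZVP. The blind forecast of 36.0 kcal/mol for the barrier in electronic energy above the minimum at the reactant end of the path at ωB97M-V/def2-TZVP//B3LYP-D3(BJ)/def2-SVP in the gas phase was 23.0 kcal/mol too low.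

What remains is the look of the saddle point, and that is a question of bond orders. By bond order is meant the Wiberg bond order in the IAO basis, by charge the IAO charge, at B3LYP-D3(BJ)/def2-SVP. The three bonds that form and break show an N3-N9 bond order of 0.58 at the transition state, a C1-N3 bond order of 0.45 and an N2-N9 bond order of 0.35. The bond between carbon and N2 has a C1-N2 bond order of 1.43. N3-N9 has made 42% of its change in bond order, and C1-N3 has made 55% of its change in bond order. Likewise, N2-N9 has made 73% of its change in bond order. On average the three forming and breaking bonds stand at 57% of their change in bond order. The step has a synchronicity of 0.86 at the transition state. The blind forecast that the transition state would be central holds: the saddle point is central.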